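Take the reaction as drawn: `c1(c(C)nn(c1Oc1cccc(c1)Cl)-c1ccccc1)[CH:10]=[O:3].C1CC[CH:9]=[C:4]([N:1]2[C@@H](CCC2)C([OH:6])=O)C1>>c1(Oc2cc(ccc2)Cl)c(c(C)nn1-c1ccccc1)[C@H:10]([OH:3])[C@@H:9]1CCCC/[C:4]1=[N+:1]1/CCC[C@H]1C(=O)[O-:6]`. What sits on the reacting atoms? In the substrate, C10 is the aldehyde carbon, double-bonded to O3 and attached to a pyrazole ring, and the ring carbon next to that attachment carries an aryloxy group. In the cyclohexanone proline enamine, C4 and C9 share the double bond of the six-membered ring, and C4 carries N1. N1 is the ring nitrogen of proline, and the neighbouring ring carbon carries the carboxylic acid group with O6 and H6.

As drawn, the step is an addition of a proline enamine to an aldehyde.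

Which bonds have to change? You can read that off the drawing. C10-C9 forms, O3-H6 forms and H6-O6 breaks; C4-C9 becomes single, N1-C4 becomes double and C10-O3 becomes a single bond. In the product, N1 bears a formal positive charge and O6 a formal negative charge.

What would you predict from the structures alone? The forecaster expected one concerted cyclic transition state, with the acid delivering H6 to O3 during the attack of C9 on C10. The forecaster reasoned that only the internal acid could offset the charge separation. It reasoned that C10 should be a weaker electrophile than in a simple aliphatic aldehyde, because the pyrazole conjugation must be partly given up. It judged that the strong enamine and the efficient acid assistance should hold the barrier down, and it guessed a figure for that barrier. The forecaster pictured a fairly late transition state, and it guessed a length for C10-C9 to match. The alkoxide basicity developing there should draw H6 well across toward O3, and the forecaster guessed a short O3-H6 distance.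

Now turn to the transition state. How long is the forming carbon-carbon bond? The optimised structure shows a C10-C9 length of 1.97 Å at the saddle point. The forecast of 2.00 Å for C10-C9 turned out 0.03 Å too long.

Where does H6 stand? O3-H6 in the transition structure, 1.43 Å, is longer than H6-O6, 1.06 Å. On the distance between the proton and the aldehyde oxygen, the blind forecast of 1.22 Å for O3-H6 at the transition state was 0.21 Å too short.

Wiberg bond orders stem from GFN2-xTB. How far have the bonds changed? At the saddle point you find a C10-C9 bond order of 0.44 in the transition state, an O3-H6 bond order of 0.20 and an H6-O6 bond order of 0.64. Around them, the structure shows an N1-C4 bond order of 1.39, a C4-C9 bond order of 1.32 and a C10-O3 bond order of 1.41.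

How large is the barrier, then? Barriers count from the complex of the two partners, in gas-phase electronic energy, unless said otherwise. The neural network potential OrbMol v2 provided both geometries and energies. The calculation arrives at an 11.8 kcal/mol barrier. The blind forecast of 14.0 kcal/mol for the barrier turned out 2.2 kcal/mol too high. One starting conformer underlies the barrier.

And where does the step end? It comes with a reaction energy of -2.0 kcal/mol, between the minima at either end. The potential was fitted to ωB97M-V with def2-TZVPD. A correction fitted to DFT on similar steps lowered the energy of the saddle point by three tenths of a kcal/mol.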